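A: The forecaster could see the structures, the bonds that change, the level, the medium and what was asked. It saw no number of the calculation. The step as drawn is `N1(C(=S)C[N:4](CCC[CH2:8][Br:6])Cc2ccccc2)CCCCC1>>C1CC[N+:4](Cc2ccccc2)([CH2:8]1)CC(N1CCCCC1)=S.[Br-:6]`.

B: What do you read off that drawing?

A: The step is a ring closure in which an amine displaces bromide from its own chain.

B: Which bonds are involved?

A: N4-C8 forms and C8-Br6 breaks. The product carries a five-membered ring around a positively charged nitrogen, beside a bromide anion.

B: How did the forecaster reason toward a barrier?

A: The forecaster reasoned that the barrier must pay for separating charges. It expected only the attraction between the departing bromide and the developing ammonium centre to offset that cost. It also expected bromide to help as a good leaving group. The forecaster thought that the three substituents on nitrogen would help to carry the positive charge. It reasoned that closing a short chain should cost only a little entropy.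

B: Was anything expected to work against the closure?

A: The forecaster argued that the methylene group bearing the thiocarbonyl would withdraw electron density and reduce the nucleophilicity of N4. It weighed these features and settled on a single figure for the barrier.

B: And the two lengths?

A: The forecaster pictured a transition state with the carbon-bromine bond stretched a long way, because the charged side should be high in energy. It expected the new nitrogen-carbon bond to be fairly short, and it reasoned that the ring would keep that bond from being much shorter.

B: Now the calculation.

A: Behind the geometries and energies stands OrbMol v2, which is a neural network potential. The zero is the path's first minimum, with gas-phase free energy (1 atm, 298 K, low modes after Grimme), if nothing else is said.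

B: What is the barrier?

A: The calculation yields a 27.1 kcal/mol barrier. The blind forecast of 24.0 kcal/mol for the barrier lay 3.1 kcal/mol too low. The path was traced from one starting conformer.

B: What about the two sides of the step?

A: The step has a -0.5 kcal/mol reaction energy, between the minima at either end, with the products still together as an ion pair. At this level, and as an ion pair, the charged side lies lower in energy than the forecaster expected.

B: What are the bond orders of the two changing bonds at the saddle point?

A: The bond orders are of Wiberg's kind, computed with GFN2-xTB. The saddle point has a bond order of 0.35 for N4-C8 at the saddle point and a bond order of 0.51 for C8-Br6.

B: Take the bond that breaks.

A: The optimised structures show C8-Br6 of length 1.95 Å at the start of the path and a C8-Br6 distance of 2.54 Å at the saddle. The guess of 2.60 Å for C8-Br6 was 0.06 Å too long.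

B: And the bond that forms?

A: Here the structures show an N4-C8 distance of 1.53 Å at the product end and an N4-C8 distance of 2.02 Å in the transition structure. The guess of 2.03 Å for N4-C8 proved 0.01 Å too long. The potential approximates ωB97M-V in def2-TZVPD.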